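The bonds to make and break are all in this drawing: `C/[N:6]=[N+:2](\C)[N-:4]C.C/[CH:9]=[CH:5]\C>>C[N:6]1[N:2](C)[N:4](C)[C@H:5](C)[C@@H:9]1C`. As drawn, from left to right, this step is a 1,3-dipolar cycloaddition of an azimine to an alkene.

Two bonds form: N6-C9 and N4-C5. N6-N2 drops to a single bond, and C9-C5 drops to a single bond. The azimine is an open chain of three nitrogens, N6, N2 and N4, and each of them carries one methyl group. N6 is joined to N2 by a double bond, while a single bond links N2 to N4. N2 bears the positive formal charge and N4 the negative one. The alkene has four carbons: its double bond runs between C9 and C5, and each of these two atoms carries one methyl group and one hydrogen, with the two methyl groups cis across the double bond. The product is a neutral, saturated ring of five atoms, three nitrogens in a row and then two carbons. C5 and C9 are drawn in it as stereocentres, each with a defined configuration.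

Barriers are told in electronic energy, at B3LYP-D3(BJ)/def2-SVP; every barrier is taken from the separated molecules; every structure stays as optimised in the gas phase; a solvent model changes the energy alone. The transition state computed for this step is the endo one; the exo one lies lower in energy. For this step a barrier of 23.6 kcal/mol in the gas phase stands beside one of 23.8 kcal/mol in a conductor-like polarizable continuum model of acetonitrile, a shift of +0.2 kcal/mol with the change of medium. With 203 steps of this class counted, a median shift of +4.1 kcal/mol is found, and a span of +1.7 kcal/mol to +6.3 kcal/mol for eight of ten; this step belongs to those counted and lies below that span. Should a further step of the class come up, its barrier in the gas phase plus 4.1 kcal/mol stands for the one in the conductor-like model of acetonitrile, the margin being 2.4 kcal/mol, the span's greatest distance from the median; that margin is on the change of medium alone; at 2.4 kcal/mol the margin is over half of the median's 4.1 kcal/mol: the rule says which way the barrier shifts rather than how far. This step's barrier by the rule is 23.6 kcal/mol plus 4.1 kcal/mol, which is 27.7 kcal/mol; the calculation in the conductor-like model of acetonitrile gives 23.8 kcal/mol, so that 3.9 kcal/mol lies between the two, outside the margin; the barrier in the gas phase, left as it is, lies 0.2 kcal/mol from the value computed in the conductor-like model of acetonitrile: nearer than the rule's estimate.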